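In the reaction `C[CH2:4][O:9][CH:7](C)[OH:5]>>C[CH:7]=[O:9].C[CH2:4][OH:5]`, C4-O5 has to form, and C4-O9 and C7-O5 have to break. The steps of its class are taken from two public data sets and computed anew: those in which the same pattern of bonds between the same elements forms, breaks and changes in order.

The reactant, `C[CH2:4][O:9][CH:7](C)[OH:5]`, is a neutral hemiacetal, and the drawn equation turns this one molecule into two. Carbon C7 carries four groups: a methyl group, one hydrogen, the hydroxyl oxygen O5 and the ether oxygen O9. O5 is bonded to C7 and to its hydrogen. O9 links C7 to C4, the methylene carbon of an ethyl group. Besides O9, C4 bears two hydrogens and the methyl carbon of that ethyl group, and this methyl carbon has no bond among those that change. The same is true of the methyl group on C7.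

C4-O9 breaks and C4-O5 forms, which carries the ethyl group from O9 to O5 and gives ethanol, `C[CH2:4][OH:5]`. C7-O5 breaks and C7-O9 rises to a double bond, which leaves C7 with its methyl group and its hydrogen as the carbonyl carbon of acetaldehyde, `C[CH:7]=[O:9]`. So two bonds break and one forms, while a fourth changes its order. No bond to hydrogen is among the changes: the hydrogen on O5 stays on O5, and the hydrogen on C7 stays on C7. No atom in the reactant or the products bears a formal charge.

At the saddle point the reacting atoms C4, O5, C7 and O9 form a ring of four atoms, with carbon and oxygen alternating around it, and each of its four edges is one of the bonds that change.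

Barriers from the minimum at the reactant end of the path, in electronic energy, in the gas phase, on geometries optimised at B3LYP-D3(BJ)/def2-SVP. This step's barrier is 85.8 kcal/mol at M06-2X/def2-TZVP and 80.3 kcal/mol at ωB97M-V/def2-TZVP: it moves by -5.5 kcal/mol. The 112 steps of its class computed alike show -3.6 kcal/mol in the median for that change, eight of ten between -5.0 kcal/mol and -2.8 kcal/mol: this step lies under the lower end of that span. A next step of this class computed alike: its barrier at M06-2X/def2-TZVP plus the class's median, give or take 1.4 kcal/mol, is what to expect at ωB97M-V/def2-TZVP: it held in eight of ten or more of these steps. For this step the sum did not come within the allowance: 82.2 kcal/mol, 1.9 kcal/mol from its barrier at ωB97M-V/def2-TZVP; with nothing added the two barriers lie 5.5 kcal/mol apart; this step is itself among the 112 steps counted.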